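`CC[C@@:4]1(C2CC2)[CH2:9][C:8](=O)[O:7]1>>CC[C:4](C1CC1)=[CH2:9].O=[C:8]=[O:7]`

`CC[C@:4]1(c2ccc(F)cc2)[CH2:9][C:8](=O)[O:7]1>>CC[C:4](c1ccc(F)cc1)=[CH2:9].O=[C:8]=[O:7]`

The two reactions shown share their class: either one, taken from left to right as drawn, is a loss of carbon dioxide from a beta-lactone ([2+2] cycloreversion to an alkene).

The single change between the two structures is the group on C4: a cyclopropyl ring in the cyclopropyl member, a 4-fluorophenyl ring in the 4-fluorophenyl member. On the left-hand side of each reaction stands one molecule, a beta-lactone whose four-membered ring consists of C4, C9, C8 and O7, with C8 as the carbonyl carbon. On the right-hand side stand two molecules, an alkene and carbon dioxide. In both members the C9-C8 bond and the C4-O7 bond are gone from the right-hand side, and the four-membered ring with them. The C9-C4 bond rises to a double bond, the one of the alkene, with C9 as its methylene end. The O7-C8 bond rises to a double bond in the carbon dioxide. The changed group is bonded directly to C4, an atom whose bonds change: on the left-hand side C4 is a ring atom of the beta-lactone, bonded to O7 and C9, and on the right-hand side it is an alkene carbon. The fluorine of the 4-fluorophenyl group stands further off, para to the bond to C4.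

A difference of 1.0 kcal/mol or less is too close to call; above that, the lower reaction energy is the more negative or less positive one; either member's reaction energy is a difference between the separate, relaxed molecules of the two sides: right-hand side less left-hand side; structures are not part of the comparison: reactants and products are those of B3LYP-D3(BJ)/def2-SVP, and so are the harmonic frequencies; only the kind of energy changes; level and medium stay B3LYP-D3(BJ)/def2-SVP and the gas phase; free energy is meant at 298.15 K, with each molecule as an ideal gas at 1 atm; two product molecules have more free motion than the one reactant had, and only the free energy counts that gain of entropy.

Taken in electronic energy, the reaction energy is -4.7 kcal/mol in the cyclopropyl member's case and -7.4 kcal/mol in the 4-fluorophenyl member's; the difference comes to 2.7 kcal/mol, and the lower value belongs to the 4-fluorophenyl member.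

In free energy the cyclopropyl member shows a reaction energy of -18.8 kcal/mol, the 4-fluorophenyl member one of -20.7 kcal/mol, so that the 4-fluorophenyl member lies 1.9 kcal/mol lower.

The 4-fluorophenyl member's reaction energy less the cyclopropyl member's equals the energy of an exchange on paper, in which the 4-fluorophenyl member's reaction runs forwards and the cyclopropyl member's backwards.

The shifts from electronic energy to free energy are -14.1 kcal/mol (the cyclopropyl member) and -13.3 kcal/mol (the 4-fluorophenyl member); with its sign, the difference is -2.7 kcal/mol before and -1.9 kcal/mol after the change, 0.8 kcal/mol apart.

From 106 reactions of this class 196 pairs were formed and counted: a pair's difference changes by a median of 0.4 kcal/mol, against 13.7 kcal/mol for a reaction energy alone, both as sizes; in eight pairs out of ten the change is 0.7 kcal/mol or less; a lower member is named in electronic energy in 140 pairs; in free energy that member stays lower in 133, gives way in none, and the call is too close in 7; this pair was itself counted for the class.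

For one more pair from the class, estimate the difference in free energy by the one in electronic energy; eight times out of ten the two lie within 0.7 kcal/mol; in 133 of the 140 ranked pairs the lower member stays the same; one reaction energy alone shifts by 13.7 kcal/mol in the median, at least double the 0.4 kcal/mol of a difference; agreement between the two settings is counted; the accuracy of the harmonic treatment is a separate matter.

Held against that rule, this pair's difference changes by 0.8 kcal/mol, outside the rule's 0.7 kcal/mol; the ranking is the same both times: the 4-fluorophenyl member lies lower in electronic energy and in free energy.

How often such an estimate holds was counted on some computed cases of the class; for further cases it may hold less often.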